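Let us start with what stands on the board. The methyl member is `C=[C:6]=[CH:2]C/[C:5](C)=[CH:7]/O`, the amino member is `C=[C:6]=[CH:2]C/[C:5](N)=[CH:7]/O`. In both, an allene and an enol double bond hang on the same methylene link. C7 carries the hydroxyl group, and C5 carries the group that we vary, methyl or amino. C5 is itself a reacting atom. The new bonds are C5-C2 and C7-C6, and the product `C=C1C(O)C2(C)CC12` is a bicycle with an exocyclic methylene group. The varied group sits directly on an atom that receives a new bond.

What would one say from the drawings alone? The forecaster reasoned that such a closure onto an allene would be uneven, with electron deficiency or odd-electron character expected on the atoms whose bond comes on more slowly. It thought that the amino lone pair would stabilise such character at C5 by direct conjugation, whereas methyl should give only weak help. The forecaster argued that the amino group would also make the enol double bond more reactive toward the allene. As a counterweight, it reasoned that the amino reactant would give up its own conjugation once C5 becomes saturated. The forecaster judged that the help at the transition state would outweigh this, and it expected the amino member to have the lower barrier.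

A word on convention: unless something else is named, an energy here is an electronic energy at ωB97M-V/def2-TZVP on geometries from B3LYP-D3(BJ)/def2-SVP in the gas phase, and a barrier is counted from the minimum at the reactant end of the path. On the order of the two members, the blind forecast that the amino member would have the lower barrier holds: the barrier in electronic energy above the minimum at the reactant end of the path at ωB97M-V/def2-TZVP//B3LYP-D3(BJ)/def2-SVP in the gas phase for the amino member, 31.1 kcal/mol, is lower than that for the methyl member, 41.1 kcal/mol. The blind forecast of 4.0 kcal/mol for the gap by which the amino member would lie below the other, both barriers taken in electronic energy above the minimum at the reactant end of the path at ωB97M-V/def2-TZVP//B3LYP-D3(BJ)/def2-SVP in the gas phase, came out 6.0 kcal/mol too small. From one member to the other, the barrier in electronic energy above the minimum at the reactant end of the path at ωB97M-V/def2-TZVP//B3LYP-D3(BJ)/def2-SVP in the gas phase of the amino member lies 10.0 kcal/mol below that of the methyl member.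

Now we look at each saddle point, where the reacting atoms form a ring of four. For what comes next, by bond order is meant the Wiberg bond order in the IAO basis, at B3LYP-D3(BJ)/def2-SVP. The varied group stands on C5. We ask about C5-C2 to begin with: the computed bond orders say that the share of its change in bond order that C5-C2 has made at the transition state of the methyl member, 25%, is larger than that at the transition state of the amino member, 10%. Then the bond at the other end of the enol, where the share of its change in bond order that C7-C6 has made at the transition state of the amino member, 48%, is smaller than that at the transition state of the methyl member, 56%. Within each member we find the same sequence: at the transition state of the methyl member, C7-C6 is further along than C5-C2, and C7-C6 is further along than C5-C2 at the transition state of the amino member. How evenly do the bonds change? In the calculation, the synchronicity at the transition state of the amino member, 0.35, is smaller than that at the transition state of the methyl member, 0.61. As for position along the path, the transition state of the methyl member is central, and the transition state of the amino member is early. Where does the step end? At the product minima, the reaction energy in electronic energy between the minima at the two ends of the path at ωB97M-V/def2-TZVP//B3LYP-D3(BJ)/def2-SVP in the gas phase for the methyl member, -1.5 kcal/mol, is lower than that for the amino member, 2.8 kcal/mol.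

What remains is the average over the two forming bonds. Does that mean share go along with the barrier in this pair?

In this pair the lower barrier in electronic energy above the minimum at the reactant end of the path at ωB97M-V/def2-TZVP//B3LYP-D3(BJ)/def2-SVP in the gas phase goes with the smaller mean share of their change in bond order that the two forming bonds have made at the transition state.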